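What can be read off the drawing alone? The propyl member runs as `CCC[CH2:4][OH:9].C[N:2]=[CH2:1]>>CCC[CH:4]=[O:9].C[NH:2][CH3:1]`, and the 3,5-difluorophenyl member starts from `[OH:9][CH2:4]c1cc(F)cc(F)c1` and meets the same partner, `[CH2:1]=[N:2]C`. In both, H4-C4 and O9-H9 break while H4-C1 and H9-N2 form. C4-O9 rises to a double bond and C1-N2 drops to a single bond. The one change sits on C4 itself, an atom that loses a bond to hydrogen: a propyl chain in one member, a ring in the other. The two fluorines stand further off, at the meta positions of that ring.

What might such a change do? The forecaster reasoned that C4 would carry partial positive character at the transition state as it lost its hydride and flattened. An aryl ring on C4 should spread that character and conjugate with the forming carbonyl, while a propyl chain would offer only weak help. The forecaster argued that the meta fluorines would draw density from the ring and blunt this advantage. The same pull should make H9 more acidic and ease its transfer to N2. The forecaster concluded that these gains would outweigh the penalty and that the 3,5-difluorophenyl member should have the lower barrier; it guessed the size of the gap as well.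

The level is ωB97M-V/def2-TZVP//B3LYP-D3(BJ)/def2-SVP in the gas phase, the energies are given in electronic energy and a barrier is counted from the separated molecules, unless something else is named. The blind forecast that the 3,5-difluorophenyl member would have the lower barrier holds: the barrier in electronic energy above the separated molecules at ωB97M-V/def2-TZVP//B3LYP-D3(BJ)/def2-SVP in the gas phase for the 3,5-difluorophenyl member, 26.2 kcal/mol, is lower than that for the propyl member, 28.3 kcal/mol. In the calculation, the barrier in electronic energy above the separated molecules at ωB97M-V/def2-TZVP//B3LYP-D3(BJ)/def2-SVP in the gas phase of the propyl member lies 2.1 kcal/mol above that of the 3,5-difluorophenyl member. On the size of that gap, the blind forecast of 2.0 kcal/mol for the gap by which the 3,5-difluorophenyl member would lie below the other, both barriers taken in electronic energy above the separated molecules at ωB97M-V/def2-TZVP//B3LYP-D3(BJ)/def2-SVP in the gas phase, came out 0.1 kcal/mol too small, which counts as a hit.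

A gap in energy says nothing yet about the structures, so what has to be known next is where each bond stands at the saddle point. The bond orders are of Wiberg's kind, in the IAO basis, at B3LYP-D3(BJ)/def2-SVP. The transition state is central in both members. The bond at the substituted carbon comes next: does H4-C4 keep pace with H4-C1? H4-C4 and H4-C1 are about equally far along at the transition state of the propyl member, and H4-C4 and H4-C1 are about equally far along at the transition state of the 3,5-difluorophenyl member. And how does the oxygen end stand against it? At the transition state of the propyl member, O9-H9 is further along than H4-C4, and at the transition state of the 3,5-difluorophenyl member, H4-C4 is less advanced than O9-H9. What of H9, between O9 and N2? At the transition state of the propyl member, O9-H9 and H9-N2 are about equally far along, and at the transition state of the 3,5-difluorophenyl member, O9-H9 and H9-N2 are about equally far along. How do the two forming bonds compare? At the transition state of the propyl member, H4-C1 is less advanced than H9-N2, and at the transition state of the 3,5-difluorophenyl member, H9-N2 is further along than H4-C1.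

A sceptic still wants the two members set side by side, in lengths and in shares of change: the two members are about the same in the H4-C1 distance, the H9-N2 distance, the H4-C4 distance, the O9-H9 distance, the share of its change in bond order that H4-C1 has made, the share of its change in bond order that H9-N2 has made, the share of its change in bond order that H4-C4 has made and the share of its change in bond order that O9-H9 has made, all at the transition state. Where does each path end? The reaction energy in electronic energy between the separate, relaxed molecules of the two sides at ωB97M-V/def2-TZVP//B3LYP-D3(BJ)/def2-SVP in the gas phase for the 3,5-difluorophenyl member, -8.7 kcal/mol, and that for the propyl member, -8.5 kcal/mol, are about the same. One question remains: what does the geometry's own level give for the two barriers? The barrier in electronic energy above the separated molecules at B3LYP-D3(BJ)/def2-SVP in the gas phase for the 3,5-difluorophenyl member, 15.4 kcal/mol, is lower than that for the propyl member, 18.2 kcal/mol.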